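The bonds at issue stand in the labelled reaction `Oc1ccc([C@@H:1]([C:8]#[CH:2])[O:6][CH:3]=[CH2:4])cc1>>Oc1ccc([CH:1]=[C:8]=[CH:2][CH2:4][CH:3]=[O:6])cc1`: C4-C2 has to be made and O6-C1 has to be broken. The step drawn here, read from left to right, is a propargyl Claisen-type [3,3]-sigmatropic rearrangement to an allene.

The reactant, `[CH:2]#[C:8][C@@H:1]([O:6][CH:3]=[CH2:4])c1ccc(O)cc1`, is a vinyl ether of a propargylic alcohol. Its centre is C1, a carbon drawn with defined stereochemistry that bears one hydrogen and three further substituents: the oxygen O6, the alkyne carbon C8 and a benzene ring. That ring carries a hydroxyl group para to C1, and neither ring nor hydroxyl group has a bond among those that change. C8 is triple-bonded to C2, the terminal alkyne carbon, which bears one hydrogen. On the other side of O6 stands the vinyl group: C3 bears one hydrogen and is double-bonded to C4, a methylene end. Read along the chain, the atoms run C2, C8, C1, O6, C3, C4, so the two ends of this chain are the atoms to be joined. At the saddle point these reacting atoms form a ring of six atoms.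

In the product, C4-C2 is a new bond and O6-C1 is lost. C3-O6 rises to a double bond, which makes C3 an aldehyde carbon bearing one hydrogen. C4-C3 drops to a single bond, and C4 is now a methylene group between C3 and C2. C1-C8 rises to a double bond and C8-C2 drops to a double bond, which gives an allene of the three carbons C1, C8 and C2. C1 now bears the hydroxyphenyl ring and one hydrogen, and C2 bears one hydrogen and C4.

Geometries from B3LYP-D3(BJ)/def2-SVP; on them electronic energies in the gas phase, barriers from the reactant at its lowest located minimum. 23.2 kcal/mol at B3LYP-D3(BJ)/def2-SVP, 29.8 kcal/mol at ωB97M-V/def2-TZVP: this step's barrier moves by +6.6 kcal/mol between the two. That move has a median of +4.7 kcal/mol in its class (112 steps computed alike) and runs from +4.0 kcal/mol to +6.5 kcal/mol in eight of ten: this step lies over the upper end of that span. A next step of this class computed alike: its barrier at B3LYP-D3(BJ)/def2-SVP plus the class's median, give or take 1.8 kcal/mol, is what to expect at ωB97M-V/def2-TZVP: it held in eight of ten or more of these steps. Held against this step: the sum, 27.9 kcal/mol, lies 1.9 kcal/mol from the barrier at ωB97M-V/def2-TZVP, 29.8 kcal/mol: outside the allowance.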